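`C[C:6]1=[C:5](c2cccc(C#N)c2)[CH2:9]C[CH2:7]1`

Two ring methylene carbons, C7 and C9, hold the hydrogens that this step removes. C7 is bonded to C6, which carries a methyl group; C9 is bonded to C5, which carries a phenyl ring with a cyano group at its meta position. C5 and C6 share the one double bond of the ring. A further methylene links C7 to C9, and the ring counts five atoms. The step as drawn is `C[C:6]1=[C:5](c2cccc(C#N)c2)[CH2:9]C[CH2:7]1>>C[C:6]1=[CH:7]C[CH:9]=[C:5]1c1cccc(C#N)c1.[H][H]`.

The step drawn here, read from left to right, is a loss of dihydrogen from a five-membered ring (a 1,4-elimination across the ring).

Two bonds must break, C7-H7 and H9-C9, and the new bond H9-H7 forms. C9-C5 rises to a double bond, C6-C7 rises to a double bond, and C5-C6 drops to a single bond. How high is the saddle point that connects these two ends? And how does that height change with the kind of energy, or with the place where the count begins?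

For what comes next, unless the sentence names something else, read every energy as electronic energy at ωB97M-V/def2-TZVP on geometries from B3LYP-D3(BJ)/def2-SVP in the gas phase and every barrier as measured from the reactant at its lowest located minimum. Starting from the bare electronic energy, the step has a barrier of 64.9 kcal/mol above the reactant at its lowest located minimum, in electronic energy at ωB97M-V/def2-TZVP//B3LYP-D3(BJ)/def2-SVP in the gas phase. Zero-point energy enters next, and the step then has a barrier of 59.8 kcal/mol above the reactant at its lowest located minimum, in electronic energy with zero-point energy at ωB97M-V/def2-TZVP//B3LYP-D3(BJ)/def2-SVP in the gas phase.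

The enthalpy of activation is the difference in enthalpy between the transition state and the reactant, that is, the heat taken up at constant pressure in reaching the saddle point. For this step the calculation finds a barrier of 59.4 kcal/mol above the reactant at its lowest located minimum, in enthalpy at ωB97M-V/def2-TZVP//B3LYP-D3(BJ)/def2-SVP in the gas phase.

Free energy comes next, first with the harmonic treatment, which brings a barrier of 60.2 kcal/mol above the reactant at its lowest located minimum, in free energy (harmonic, 1 atm) at ωB97M-V/def2-TZVP//B3LYP-D3(BJ)/def2-SVP in the gas phase. Treating the low modes after Grimme brings a barrier of 60.1 kcal/mol above the reactant at its lowest located minimum, in free energy (low modes after Grimme, 1 atm) at ωB97M-V/def2-TZVP//B3LYP-D3(BJ)/def2-SVP in the gas phase. What does the standard state do to these two figures? The harmonic treatment now gives a barrier of 60.2 kcal/mol above the reactant at its lowest located minimum, in free energy (harmonic, 1 M) at ωB97M-V/def2-TZVP//B3LYP-D3(BJ)/def2-SVP in the gas phase. The Grimme treatment gives a barrier of 60.1 kcal/mol above the reactant at its lowest located minimum, in free energy (low modes after Grimme, 1 M) at ωB97M-V/def2-TZVP//B3LYP-D3(BJ)/def2-SVP in the gas phase.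

From where is the barrier counted? Every figure up to this point starts from the reactant at its lowest located minimum. The minimum at the reactant end of the path is a starting point of its own, and the count from there yields a barrier of 64.8 kcal/mol above the minimum at the reactant end of the path, in electronic energy at ωB97M-V/def2-TZVP//B3LYP-D3(BJ)/def2-SVP in the gas phase.

Where does the step lead? The path has a reaction energy of 32.1 kcal/mol between the minima at the two ends of the path, in electronic energy at ωB97M-V/def2-TZVP//B3LYP-D3(BJ)/def2-SVP in the gas phase. The same path shows a reaction energy of 32.3 kcal/mol between the minima at the two ends of the path, in electronic energy at B3LYP-D3(BJ)/def2-SVP in the gas phase.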